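The 2-furyl member: `C[N+:7]([C-:5](c1ccco1)[CH:6]=[CH2:2])=[CH2:1]>>C[N:7]1[C:5](c2ccco2)=[CH:6][CH2:2][CH2:1]1`. The trimethylsilyl member: `C[Si](C)(C)[C-:5]([CH:6]=[CH2:2])[N+:7](C)=[CH2:1]>>C[Si](C)(C)[C:5]1=[CH:6][CH2:2][CH2:1][N:7]1C`.

Taken from left to right as drawn, the one reaction is a 1,5-electrocyclisation of a C-vinyl azomethine ylide and so is the other.

Same in both: the left-hand side is an open-chain ylide. C1 is a methylene end double-bonded to N7, N7 is bonded to C5, and C5 carries a vinyl group, with C6 double-bonded to the terminal C2. N7 bears the formal positive charge and C5 the formal negative one. The right-hand side has no formal charges and is a five-membered ring holding one nitrogen. Its ring atoms run N7, C1, C2, C6, C5. C1-C2 forms and closes that ring. N7-C1 drops to a single bond, C6-C2 drops to a single bond, and C5-C6 rises to a double bond. Each of those atom pairs stays bonded.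

The one changed group sits on C5 on both sides, so it stands on an atom whose bonds change. C5 is no end of the new bond: C6 lies between it and C2, N7 between it and C1. In the 2-furyl member the group is a furan ring, attached through the carbon next to its oxygen. In the trimethylsilyl member it is a silicon carrying three methyl groups, attached through the silicon.

Either member's reaction energy is a difference between the reactant and the product, each at its lowest located minimum: right-hand side less left-hand side; the structures of reactants and products were optimised once, at B3LYP-D3(BJ)/def2-SVP, and their harmonic frequencies come from that level too; two reaction energies within 1.0 kcal/mol of each other are too close to call; otherwise the more negative one is named as the lower; the level B3LYP-D3(BJ)/def2-SVP and the gas phase are common to the four reaction energies; in the free energies the temperature is 298.15 K and each molecule is an ideal gas at 1 atm.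

The 2-furyl member has a reaction energy of -35.9 kcal/mol in electronic energy, the trimethylsilyl member one of -41.0 kcal/mol: a difference of 5.1 kcal/mol, and the trimethylsilyl member lies lower.

Taken in free energy, the reaction energy is -33.4 kcal/mol in the 2-furyl member's case and -39.1 kcal/mol in the trimethylsilyl member's; the two differ by 5.7 kcal/mol, with the trimethylsilyl member the lower.

The difference, the trimethylsilyl member's reaction energy less the 2-furyl member's, is what a formal exchange would cost or give: the trimethylsilyl member's reaction forwards together with the 2-furyl member's backwards.

Between electronic energy and free energy the shifts in reaction energy are +2.5 kcal/mol for the 2-furyl member, +1.9 kcal/mol for the trimethylsilyl member; that takes the difference from -5.1 kcal/mol to -5.7 kcal/mol: a change of 0.6 kcal/mol.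

For 122 pairs from 78 reactions of the class, one reaction energy shifts by 2.7 kcal/mol and a pair's difference by 0.3 kcal/mol (median sizes); in eight pairs out of ten the difference changes by 0.9 kcal/mol at most; of 107 pairs with a lower member in electronic energy, that member is still the lower in free energy in 100, the other one in none, and the call is too close in 7; this pair is part of that count.

If a further pair from the class is to be judged, no correction is applied: the difference in electronic energy is taken over in free energy, and eight times out of ten that misses by 0.9 kcal/mol or less; of the 107 ranked pairs the ranking survives in 100; single reaction energies are shifted at least twice as much, 2.7 kcal/mol against 0.3 kcal/mol in the median; whether the harmonic treatment is right in itself, these counts do not say.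

For this pair the rule is off by 0.6 kcal/mol, a miss within the 0.9 kcal/mol that covers eight pairs in ten; the trimethylsilyl member stays the lower member, in electronic energy and in free energy.

How often such an estimate holds was counted on some computed cases of the class; for further cases it may hold less often.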